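Let us start with what stands on the board. One partner is `[N-:6]=[N+:8]=[O:2]`, three atoms in a row, N6 at one end, N8 in the middle, O2 at the other end, with the formal negative charge on N6 and the formal positive charge on N8. The second partner is `CC(=O)O[C:7]1=[CH:3]CCC1`, a five-membered carbocycle with one double bond, C7-C3. C7 carries the acetoxy group through its oxygen, and C3 carries a hydrogen. Each of the two is also joined to a methylene group of the ring.

The product is `CC(=O)O[C@:7]12CCC[C@H:3]1[N:6]=[N:8][O:2]2`. Two bonds form: O2-C7 is a new bond, and N6-C3 is a new bond. C7-C3 drops to a single bond, and so does N8-O2. So a second ring is fused onto the carbocycle across C7 and C3, and the acetoxy group ends up on a carbon that now bears two oxygens. At the transition state the reacting atoms form a ring of five atoms: O2, N8, N6, C3 and C7.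

What do we want to know? Where do the two ends of the three-atom partner stand relative to C7 and C3 near the start of the stretch in which the bonds change? Where along that stretch does the transition state lie, and how high is it? Do the two new bonds change as a pair, or one and then the other? And what does the fused ring look like at the product end?

We need two conventions on the board. On energies: barriers are counted from the complex of the two partners; unless something else is named they are given in electronic energy, in the gas phase, at B3LYP-D3(BJ)/def2-SVP. On bonding: charges are IAO charges and bond orders are Wiberg bond orders in the IAO basis.

Now we walk the path from the reactant end, and we look at the two gaps, oxygen to the acetoxy carbon and nitrogen to the carbon with the hydrogen. In the calculation, at 4% of the stretch of the path in which the bonds change the electronic energy at B3LYP-D3(BJ)/def2-SVP in the gas phase is 15.4 kcal/mol above the complex of the two partners, with O2-C7 at 2.47 Å (bond order 0.05), N6-C3 at 2.38 Å (0.07).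

Next we look for the top of the profile. On its position, the transition state lies at 38% of the stretch of the path in which the bonds change. For the height, the path's own level has a barrier of 26.2 kcal/mol in electronic energy above the complex of the two partners at B3LYP-D3(BJ)/def2-SVP in the gas phase. A single-point energy on the same geometry yields a barrier of 30.2 kcal/mol in electronic energy above the complex of the two partners at ωB97M-V/def2-TZVP//B3LYP-D3(BJ)/def2-SVP in the gas phase.

Beyond the top we turn to the far end of the stretch, where the two contacts have the look of ring bonds. Computed there, at 98% of the stretch of the path in which the bonds change the electronic energy at B3LYP-D3(BJ)/def2-SVP in the gas phase is 5.3 kcal/mol below the complex of the two partners, with O2-C7 at 1.54 Å (bond order 0.85), N6-C3 at 1.49 Å (0.96).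

That leaves the question of sequence between the two new bonds. Along the path N6-C3 changes before O2-C7.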